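`CC[N+:9](=[CH2:3])[O-:4].N#CC[CH:8]=[CH2:7]>>CC[N:9]1[CH2:3][C@@H:8](CC#N)[CH2:7][O:4]1`

`COC(=O)C[N+:9](=[CH2:3])[O-:4].N#CC[CH:8]=[CH2:7]>>COC(=O)C[N:9]1[CH2:3][C@@H:8](CC#N)[CH2:7][O:4]1`

The pair shown is made of two reactions of a single class: from left to right as drawn, a 1,3-dipolar cycloaddition of a nitrone to an alkene each time.

One swap separates the two: the ethyl member has an ethyl group on N9, and the (methoxycarbonyl)methyl member has a (methoxycarbonyl)methyl group there. Left-hand side, each member: two separate molecules. One is the nitrone, with N9 double-bonded to C3, O4 single-bonded to N9, a formal plus charge on N9 and a formal minus charge on O4. The other is an alkene, C8 double-bonded to C7, with a cyanomethyl group on C8. Right-hand side, each member: one neutral molecule, the formal charges gone. It has two new bonds that the left-hand side lacks, C3-C8 and O4-C7, and these close a ring of five atoms: N9, C3, C8, C7 and O4. C3-N9 drops to a single bond. C8-C7 drops to a single bond as well. The changed group stands directly on N9 on each side, and N9 is itself an atom whose bonds change, being one end of C3-N9.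

The four numbers rest on the structures optimised in the gas phase; the reaction energies compared are electronic ones, from the single level B3LYP-D3(BJ)/def2-SVP; two reaction energies within 1.0 kcal/mol of each other are too close to call; otherwise the more negative one is named as the lower; for both members the reaction energy is taken between the separate, relaxed molecules of the two sides, right-hand side less left-hand side. In the gas phase the ethyl member shows a reaction energy of -30.4 kcal/mol, the (methoxycarbonyl)methyl member one of -34.5 kcal/mol: the (methoxycarbonyl)methyl member is lower in reaction energy by 4.1 kcal/mol. The ethyl member's reaction energy in a conductor-like polarizable continuum model of toluene amounts to -29.1 kcal/mol, the (methoxycarbonyl)methyl member's to -32.1 kcal/mol; the (methoxycarbonyl)methyl member's reaction energy is the lower of the two, by 3.0 kcal/mol. The difference, the (methoxycarbonyl)methyl member's reaction energy less the ethyl member's, is itself a reaction energy: that of a formal exchange, the (methoxycarbonyl)methyl member's reaction run forwards and the ethyl member's run backwards. The shifts from the gas phase to the conductor-like model of toluene are +1.3 kcal/mol (the ethyl member) and +2.4 kcal/mol (the (methoxycarbonyl)methyl member); the difference reads -4.1 kcal/mol in the gas phase and -3.0 kcal/mol in the conductor-like model of toluene and so changes by 1.1 kcal/mol. Within the class (286 counted pairs from 353 reactions), 0.4 kcal/mol is the median size of a difference's change, 2.1 kcal/mol that of a reaction energy's shift; in eight pairs out of ten the change is 0.7 kcal/mol or less; a lower member is named in the gas phase in 195 pairs; in the conductor-like model of toluene that member stays lower in 176, gives way in none, and the call is too close in 19; this pair was itself counted. Given a further pair from this class, no correction is applied: the difference in the gas phase is taken over in the conductor-like model of toluene, and eight times out of ten that misses by 0.7 kcal/mol or less; of the 195 ranked pairs the ranking survives in 176; for a single reaction energy the median shift is 2.1 kcal/mol, two times the difference's 0.4 kcal/mol or more; agreement between the two settings is counted; the accuracy of the continuum model is a separate matter. This pair: a change of 1.1 kcal/mol in the difference, outside the 0.7 kcal/mol that covers eight pairs in ten; in the gas phase as in the conductor-like model of toluene, the lower reaction energy belongs to the (methoxycarbonyl)methyl member.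

How often such an estimate holds was counted on some computed cases of the class; for further cases it may hold less often.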